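`C[C:3](=O)[O:8]/[CH:2]=[CH:7]\[CH:4]=[N:5]\c1ccccc1`

Note to self on this acyl shift. In the reactant an acetyl group sits on O8, its carbonyl carbon C3 bearing a methyl group and a carbonyl oxygen; O8 in turn sits on the vinyl carbon C2, and at the other end of the chain N5, the imine nitrogen, bears a phenyl group.

The step as drawn: `C[C:3](=O)[O:8]/[CH:2]=[CH:7]\[CH:4]=[N:5]\c1ccccc1>>C[C:3](=O)[N:5](c1ccccc1)/[CH:4]=[CH:7]\[CH:2]=[O:8]`.

As drawn, from left to right, this step is a 1,5-shift of an acyl group from oxygen to nitrogen.

The chain from O8 to N5 runs through C2, C7 and C4, with one double bond between C2 and C7 and another between C4 and N5. O8 and C4 are drawn on the same side of the carbon-carbon double bond.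

N5-C3 forms and O8-C3 breaks. N5-C4 drops to a single bond, C4-C7 rises to a double bond, C7-C2 drops to a single bond, and C2-O8 rises to a double bond.

In the product N5 is an amide nitrogen bearing the acetyl group, and C2 is an aldehyde carbon with O8 as its carbonyl oxygen.

Both barriers are electronic energies in the gas phase, counted from the reactant at its lowest located minimum, on geometries from B3LYP-D3(BJ)/def2-SVP.

At M06-2X/def2-TZVP this step's barrier is 17.3 kcal/mol, at ωB97M-V/def2-TZVP 15.6 kcal/mol: a move by -1.7 kcal/mol.

Among the 146 steps of its class computed alike the median move is -0.9 kcal/mol; between -1.8 kcal/mol and -0.5 kcal/mol lie eight of ten: this step lies inside that span.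

The barrier at ωB97M-V/def2-TZVP of a next step computed alike is estimated by its barrier at M06-2X/def2-TZVP with the class's median added, give or take 0.9 kcal/mol: of the steps counted, eight of ten or more bear that out.

Left as it stands, this step's 17.3 kcal/mol at M06-2X/def2-TZVP lies 1.7 kcal/mol from its barrier at ωB97M-V/def2-TZVP; with the median added the sum reads 16.4 kcal/mol and misses by 0.8 kcal/mol: within the allowance.

This step is itself among the 146 steps counted.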